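`C=C[C@H](O)[N@@H+:9]([O-:5])[CH3:7]`

Both reactions are the same rearrangement of an N-H amine oxide unit. In each reactant the methyl carbon C7 is bonded to N9, which carries a formal positive charge, a hydrogen and the formally negative oxygen O5. In each product C7 is bonded to O5, and N9 is neutral as drawn, with its hydrogen and its bond to O5 in place. Between the two pictures C7-O5 forms and C7-N9 breaks. The first member shows this in full: `C=C[C@H](O)[N@@H+:9]([O-:5])[CH3:7]>>C=CC(O)[NH:9][O:5][CH3:7]`.

What is changed is the remaining group on N9. In `C=C[C@H](O)[N@H+:9]([CH3:7])[O-:5]` it is a 1-hydroxyallyl group, bonded to N9 through a carbon that bears a hydroxyl and a vinyl group. In `[CH3:7][N@@H+:9](N)[O-:5]` it is an amino group, and N9 has a second nitrogen as its neighbour. The change thus sits directly on an atom that gives up a bond, one atom away from O5 and from C7.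

Three questions are open. How high is the barrier in each member? Does the geometry around the migrating methyl group respond to the group on N9? Does the charge on the reacting atoms respond?

For the energies, the level is B3LYP-D3/TZVP in the gas phase and the energies are given in electronic energy, unless something else is named; a barrier is counted from the reactant as the data set optimised it on its own. The energies are the RGD1 data set's own, at B3LYP-D3/TZVP; the set assigned each saddle point to its reaction with a trained classifier and reports no path followed from any of them at a DFT level; bond orders and charges are ours, at B3LYP-D3(BJ)/def2-SVP on the data set's geometries.

On the barrier, the calculation finds that from the amino member to the 1-hydroxyallyl member the barrier in electronic energy at B3LYP-D3/TZVP in the gas phase (above the reactant as the data set optimised it on its own) goes up by 6.7 kcal/mol, from 63.7 kcal/mol to 70.4 kcal/mol.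

The saddle points are set side by side next. For the quantities that describe them, bond orders are Wiberg bond orders in the IAO basis and charges are IAO charges, at B3LYP-D3(BJ)/def2-SVP on the data set's geometries. The varied group stands on N9. The bond to ask about at once is C7-N9, the one that breaks, and then C7-O5, the new bond. For both of them, and for two of the three reacting atoms, the comparison comes out as one finding: the two members are about the same in the C7-O5 distance, the C7-N9 distance, the charge on C7 and the charge on O5, all at the transition state. On where the saddle point lies between reactant and product, the transition state is central in both members.

The remaining reacting atom is N9 itself, the atom that bears the varied group. Here the computed charges separate the members: the charge on N9 at the transition state of the amino member, 0.00 e, is more positive than that at the transition state of the 1-hydroxyallyl member, -0.12 e.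

Where does the step come out in energy for each member? Both products keep the varied group on N9, now next to a methoxy group, and the reaction energy in electronic energy at B3LYP-D3/TZVP in the gas phase (between the molecules of the two sides, each as the data set optimised it on its own) for the amino member, -7.3 kcal/mol, and that for the 1-hydroxyallyl member, -7.1 kcal/mol, are about the same.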